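`[H]/N=C([N:7]=C)/[CH:3]=[CH:9]\C`

Note to self, reading the drawing: C9 carries a methyl group and one hydrogen, C3 carries one hydrogen and sits on a central carbon, and that central carbon also holds N7 and an imine nitrogen with its hydrogen; N7 is doubly bonded to a methylene end. The step as drawn: `[H]/N=C([N:7]=C)/[CH:3]=[CH:9]\C>>[H]/N=C1\[N+:7](=C)[C@H:9](C)[CH-:3]1`. A carbon-nitrogen bond forms and a carbon-carbon double bond becomes a single bond: this step and the other members of its class, steps that start from one molecule, taken from a public data set and computed anew, share this pattern of bonds. The class takes in which changing bonds share an atom and leaves out all else in a structure; in size the members go up to 10 non-hydrogen atoms.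

The reactant, `[H]/N=C(/[CH:3]=[CH:9]\C)[N:7]=C`, is a single open chain with no formal charges and three double bonds: one between C3 and C9, one from the central carbon to the imine nitrogen, one from N7 to the methylene carbon. Watch the unbranched run N7, central carbon, C3, C9, with N7 and C9 at its two ends. C9-N7 forms between those ends, so a ring closes. In the same step, C3-C9 drops to a single bond. The product, `[H]/N=C1/[CH-:3][C@@H:9](C)[N+:7]1=C`, holds a new four-membered ring of three carbons and one nitrogen. C9 now bears N7, C3, the methyl group and its hydrogen, and is a stereocentre as drawn. N7 now bears a formal positive charge, and C3 a formal negative charge.

One level throughout, B3LYP-D3(BJ)/def2-SVP, gas phase, geometries and harmonic frequencies included; in this class one molecule passes through the saddle point; each barrier is taken from the minimum at the reactant end of the path. The energy that vibrations keep at absolute zero, the zero-point energy, differs between starting point and saddle point: that difference is added to the electronic barrier. The electronic barrier of this step, 55.3 kcal/mol, becomes 53.6 kcal/mol with zero-point energy: the correction amounts to -1.7 kcal/mol. Among 77 steps of this class the correction runs from -2.7 kcal/mol to -1.3 kcal/mol in four cases of five, with -2.0 kcal/mol as its median; the step told here lies inside that range. An estimate for a further step of the class: its electronic barrier with 2.0 kcal/mol taken off, give or take 0.7 kcal/mol; at least four counted steps in five bear that out. What the median correction gives here, 53.3 kcal/mol, misses the computed 53.6 kcal/mol by 0.3 kcal/mol: inside the margin.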